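In `CC(=O)[CH:9]=[N+:5]=[N-:1].C[CH:6]=[S:3]>>CC(=O)[C@H:9]1[N:5]=[N:1][C@H:6](C)[S:3]1`, two bonds have to be made, C9-S3 and N1-C6. C9-N5 drops to a single bond and S3-C6 drops to a single bond, while no link between two atoms is lost altogether in the drawing. As drawn, from left to right, this step is a 1,3-dipolar cycloaddition of a diazo compound to a thiocarbonyl group.

In the diazo partner, C9 carries the acetyl group and one hydrogen, N5 has a formal positive charge and N1 a formal negative one. In the partner `C[CH:6]=[S:3]`, C6 carries a methyl group and one hydrogen and is double-bonded to S3. The drawn product has no formal charges. C9, N5, N1, C6 and S3 make up a five-membered ring in which S3 stands between the two ring carbons.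

At the saddle point the reacting atoms form a ring of five atoms. The arrangement there is s-cis: the oxygen of the carbonyl group on C9 lies on the same side of its bond to C9 as the double bond C9-N5.

What number belongs to the barrier of this one saddle point? How high does it stand above the two molecules, and how does that figure change when the same structures are evaluated at other levels? The convention comes first: barriers are counted from the separated molecules; unless something else is named they are given in electronic energy, in the gas phase, at ωB97M-V/def2-TZVP//B3LYP-D3(BJ)/def2-SVP. On that footing the calculation gives a barrier of 8.8 kcal/mol in electronic energy above the separated molecules at ωB97M-V/def2-TZVP//B3LYP-D3(BJ)/def2-SVP in the gas phase.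

Now the structures stay fixed and the evaluation of their energy changes. The barrier in electronic energy above the separated molecules in the gas phase, always with the saddle point and the minima on both sides as optimised at B3LYP-D3(BJ)/def2-SVP, comes to 4.8 kcal/mol at B3LYP-D3(BJ)/def2-SVP, 11.3 kcal/mol at B3LYP/6-31G(d), 8.7 kcal/mol at ωB97X-D/def2-SVP and 8.8 kcal/mol at ωB97M-V/def2-TZVP. Set against the level of the geometry itself, in electronic energy in the gas phase, the change from B3LYP-D3(BJ)/def2-SVP to B3LYP/6-31G(d)//B3LYP-D3(BJ)/def2-SVP raises the barrier, counted from the separated molecules, by 6.5 kcal/mol. The second comparison runs the same way: in electronic energy in the gas phase, the change from B3LYP-D3(BJ)/def2-SVP to ωB97X-D/def2-SVP//B3LYP-D3(BJ)/def2-SVP raises the barrier, counted from the separated molecules, by 3.9 kcal/mol.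

One question remains, namely where the step leads, and that end point is `CC(=O)[C@H]1N=N[C@H](C)S1`. The step has a reaction energy in electronic energy between the minima at the two ends of the path at B3LYP-D3(BJ)/def2-SVP in the gas phase that comes to -14.6 kcal/mol. Its path shows a reaction energy in electronic energy between the minima at the two ends of the path at ωB97M-V/def2-TZVP//B3LYP-D3(BJ)/def2-SVP in the gas phase that comes to -22.6 kcal/mol.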